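In `[H]/N=C(\C)[N:1](C)[O:8][CH3:9]>>[H]/N=C(\C)[N+:1](C)([O-:8])[CH3:9]`, C9-N1 forms and C9-O8 breaks. A carbon-nitrogen bond forms and a carbon-oxygen bond breaks: this pattern the step shares with the other members of its class, steps that start from one molecule, all from two public data sets, all recomputed at one level. The sorting looks at the changing bonds and at which of them share an atom, at nothing beyond in the molecule; the members hold up to 10 non-hydrogen atoms. The reactant is a single open-chain molecule, an amidine. Its amidine carbon carries a methyl group, a double bond to a nitrogen bearing one hydrogen, and a single bond to N1. Beyond that amidine carbon, N1 holds a methyl group and O8, and it is a neutral nitrogen with three bonds. O8 has two bonds, one to N1 and one to C9, and carries no charge. C9 is a methyl carbon with three hydrogens, and O8 is the one non-hydrogen atom attached to it. N1 and C9 are linked through O8 alone in the reactant, in a chain of three reacting atoms with O8 at its middle. C9 is the atom that the two changing bonds have in common. In the product, C9 is a methyl group on N1, and N1 bears a formal positive charge. O8 is attached to N1 alone and bears a formal negative charge. Both barriers count from the minimum at the reactant end of the path, at B3LYP-D3(BJ)/def2-SVP in the gas phase, with geometries and harmonic frequencies of that level; in this class one molecule passes through the saddle point. At absolute zero the vibrations still hold energy, the zero-point energy; its change up to the saddle point corrects the electronic barrier. For this step the calculation gives 76.7 kcal/mol in electronic energy and 74.7 kcal/mol with zero-point energy: its correction is -2.0 kcal/mol. 111 of this class's steps give a median correction of -1.9 kcal/mol; their middle four fifths span -2.2 kcal/mol to -1.4 kcal/mol; the step told here lies inside that range. On a further step of the class take 1.9 kcal/mol off the electronic barrier and keep a margin of 0.5 kcal/mol: that held in at least four of five counted steps. 76.7 kcal/mol less 1.9 kcal/mol leaves 74.8 kcal/mol; computed: 74.7 kcal/mol; the gap, 0.1 kcal/mol, lies inside the margin.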